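The case opens at the reactant end of the path, with a four-membered ring of three carbons and one oxygen in which every bond stands as drawn. The reaction as drawn is `CC(C)(C)[C@H:6]1[CH:2]=[C:9](C(F)(F)F)[O:4]1>>CC(C)(C)/[CH:6]=[CH:2]/[C:9](C(F)(F)F)=[O:4]`.

On the left of the arrow, the ring runs from O4 through C6 and C2 to C9 and back to O4. C6 is a stereocentre and carries a tert-butyl group and one hydrogen. C2 carries one hydrogen and shares the ring's double bond with C9. C9 carries the trifluoromethyl group, and O4 is singly bonded to both C6 and C9. On the right of the arrow there is no ring. An open chain runs from the tert-butyl group through C6 and C2 to C9, with a double bond between C6 and C2 that is drawn trans. C9 is now a ketone carbon, still bearing the trifluoromethyl group, and O4 is bound to C9 alone. Both sides hold the same atoms; only the bonds differ.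

As drawn, from left to right, this step is a four-electron ring opening of a 2H-oxete.

Read from the drawing, one bond breaks, O4-C6. In the same step O4-C9 rises to a double bond, C2-C6 rises to a double bond, and C9-C2 drops to a single bond. The drawing settles which bonds differ between the two ends of the path; it is silent on the height of the path and on the place of the transition state. For those, the account turns to the calculation.

Here the level is B3LYP-D3(BJ)/def2-SVP in the gas phase, energies are told in electronic energy and a barrier is measured from the minimum at the reactant end of the path, save where something else is named. By bond order is meant the Wiberg bond order in the IAO basis, by charge the IAO charge.

The bond to read along the path is O4-C6, the one that breaks. Along the computed path, 24% into the stretch of the path in which the bonds change, the electronic energy at B3LYP-D3(BJ)/def2-SVP in the gas phase stands at 16.5 kcal/mol above the minimum at the reactant end of the path; O4-C6 is 1.78 Å long (bond order 0.75).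

Where does the transition state lie? The transition state is reached at 55% of the stretch of the path in which the bonds change.

How high does the path stand there? The computed path has a barrier of 22.6 kcal/mol above the minimum at the reactant end of the path, in electronic energy at B3LYP-D3(BJ)/def2-SVP in the gas phase. Beside it stands a barrier of 25.4 kcal/mol above the minimum at the reactant end of the path, in electronic energy at ωB97M-V/def2-TZVP//B3LYP-D3(BJ)/def2-SVP in the gas phase.

How far has the breaking bond O4-C6 come at that point? Early or late is judged here by the bond order: the breaking bond has come 50% of its way at the transition state (early under 40%, late over 60%), which makes it central; the place on the way, in per cent of the stretch, is a second measure. The path has a single stage.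

On the descent from the transition state, O4-C6 is again the bond to read. Next, 97% into the stretch of the path in which the bonds change, the electronic energy at B3LYP-D3(BJ)/def2-SVP in the gas phase stands at 11.5 kcal/mol above the minimum at the reactant end of the path; O4-C6 is 2.30 Å long (bond order 0.13).

In the calculation, at 97% of that stretch the path is not yet at its end: the energy there lies 38.3 kcal/mol above the minimum at the product end of the path. The calculation gives the step a reaction energy that comes to -26.8 kcal/mol between the minima at the two ends of the path, in electronic energy at B3LYP-D3(BJ)/def2-SVP in the gas phase.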